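`[BH3-:6][NH3+:8].Fc1c(F)c(F)c([C:4](C2CC2)=[O:2])c(F)c1F`

The boron atom B6 carries three hydrogens, H6 among them, and is bonded to N8, which also carries three hydrogens, H8 among them. Formally, B6 bears a negative charge and N8 a positive one. In the ketone, the carbonyl carbon C4 is double-bonded to O2 and also bears a cyclopropyl ring and a phenyl ring with five fluorines. The reaction as drawn is `[BH3-:6][NH3+:8].Fc1c(F)c(F)c([C:4](C2CC2)=[O:2])c(F)c1F>>[BH2:6][NH2:8].Fc1c(F)c(F)c([C@H:4](C2CC2)[OH:2])c(F)c1F`. As drawn, from left to right, this step is a transfer of two hydrogens from an amine borane to a carbonyl group. On the left, H6 stands on B6 and H8 on N8; on the right, the former H6 stands on C4 and the former H8 on O2. The two hydrogens thus start on neighbouring atoms and arrive on neighbouring atoms. Two bonds form, H6-C4 and H8-O2. Two bonds break, B6-H6 and H8-N8. C4-O2 drops to a single bond, and C4 then carries four different groups. B6 and N8 each end with two hydrogens, and both formal charges are gone. Open are the height of the barrier, the place of the transition state and the order of the bond changes.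

What follows is electronic energy at B3LYP-D3(BJ)/def2-SVP in the gas phase wherever nothing else is named, with each barrier counted from the complex of the two partners. The bond orders are of Wiberg's kind, in the IAO basis. The four bonds to H6 and H8 are the ones to watch: at 1% of the stretch of the path in which the bonds change the electronic energy at B3LYP-D3(BJ)/def2-SVP in the gas phase is 9.1 kcal/mol above the complex of the two partners, with H8-O2 at 1.69 Å (bond order 0.10), H6-C4 at 2.04 Å (0.06), H8-N8 at 1.04 Å (0.80), B6-H6 at 1.22 Å (0.90). How high is the climb to the transition state? The calculation arrives at a barrier in electronic energy above the complex of the two partners at B3LYP-D3(BJ)/def2-SVP in the gas phase that comes to 15.6 kcal/mol. Beside it stands a barrier in electronic energy above the complex of the two partners at ωB97M-V/def2-TZVP//B3LYP-D3(BJ)/def2-SVP in the gas phase that comes to 18.9 kcal/mol. Where does the transition state lie? The transition state lies at 38% of the stretch of the path in which the bonds change. Judged by how far the bond changes have come, the transition state is early. The path has a single stage.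

H8 travels between N8 and O2. Do H8-N8 and H8-O2 change together or one after the other? Along the path H8-O2 and H8-N8 change together. In terms of the path, H8-O2 reaches half of its change at 44% of the stretch of the path in which the bonds change, and H8-N8 reaches half of its change at 44% of that stretch. H6 travels between B6 and C4. How do the two bonds at H6 compare at the transition state? B6-H6 and H6-C4 are about equally far along at the transition state. Along the path, B6-H6 reaches half of its change at 39% of the stretch of the path in which the bonds change, and H6-C4 reaches half of its change at 40% of that stretch. How does B6-H6 stand beside the two bonds at H8 at the transition state? At the transition state, H8-N8 is less advanced than B6-H6, and at the transition state, H8-O2 is less advanced than B6-H6.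

The next look goes to the former H8 on O2 and the former H6 on C4, with N8 and B6 as their former partners: at 97% of the stretch of the path in which the bonds change the electronic energy at B3LYP-D3(BJ)/def2-SVP in the gas phase is 3.7 kcal/mol below the complex of the two partners, with H8-O2 at 0.98 Å (bond order 0.79), H6-C4 at 1.11 Å (0.85), H8-N8 at 1.91 Å (0.08), B6-H6 at 1.90 Å (0.07). The point at 97% of that stretch is not the path's end: its energy stands 6.6 kcal/mol above the minimum at the product end of the path. The step comes with a -10.3 kcal/mol reaction energy in electronic energy between the minima at the two ends of the path at B3LYP-D3(BJ)/def2-SVP in the gas phase.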